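Start with what is drawn in this step, the groups on and next to the reacting atoms: `C[C:1](C)(C)[NH:7][N:8]=[C:6]=O>>C[C:1](C)(C)[N:8]1[C:6](=O)[NH:7]1`. The steps of its class are taken from two public data sets and computed anew: those in which the same pattern of bonds between the same elements forms, breaks and changes in order. What do you see in the reactant, `C[C:1](C)(C)[NH:7][N:8]=[C:6]=O`? A tert-butyl group is attached to N7 through its central carbon, C1, and that carbon carries three methyl groups and nothing else. N7 also bears one hydrogen, and its third bond goes to the neighbouring nitrogen, N8. And what sits on N8? It bears no hydrogen and no alkyl group: besides its bond to N7 it has only a double bond to C6. C6 in turn has a double bond to its oxygen, so the chain ends in an isocyanate group standing on nitrogen. Neither side of the reaction carries a formal charge. One molecule goes in and one comes out, with the same atoms, so the step is a rearrangement.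

What has to change to reach the product, `C[C:1](C)(C)[N:8]1[NH:7][C:6]1=O`? The tert-butyl group has to change nitrogens. C1-N7 breaks and C1-N8 forms, which moves the group across to the neighbouring nitrogen. N7 then reaches over to the carbon of the isocyanate group: N7-C6 forms. N8-C6 drops to a single bond. The nitrogen-nitrogen bond is there on both sides as drawn, and so is the double bond from C6 to oxygen. What is new in the product? A ring of three atoms, N7, N8 and C6, in which C6 is a carbonyl carbon, N8 now bears the tert-butyl group and N7 keeps its hydrogen.

On geometries from B3LYP-D3(BJ)/def2-SVP throughout: electronic energies in the gas phase, with barriers from the minimum at the reactant end of the path. Between B3LYP/def2-SVP and B3LYP-D3(BJ)/def2-SVP this step's barrier moves by -0.4 kcal/mol: from 91.6 kcal/mol to 91.2 kcal/mol. Its class, 101 steps computed alike, has a median of -0.6 kcal/mol for that change, with eight of ten from -1.7 kcal/mol to +0.2 kcal/mol: this step lies inside that span. Add the class's median to a barrier at B3LYP/def2-SVP: in eight of ten or more of these steps the sum lay within 1.1 kcal/mol of the barrier at B3LYP-D3(BJ)/def2-SVP; on a next step of the class allow for as much. For this step too the sum came within the allowance: 91.0 kcal/mol, 0.2 kcal/mol from its barrier at B3LYP-D3(BJ)/def2-SVP; with nothing added the two barriers lie 0.4 kcal/mol apart; this step is itself among the 101 steps counted.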